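The groups on the reacting atoms stand in the drawing of the step itself: `[BH3-:5][NH3+:3].C[C:9](c1cccc(C(F)(F)F)c1)=[O:1]>>[BH2:5][NH2:3].C[C@@H:9](c1cccc(C(F)(F)F)c1)[OH:1]`. As drawn, from left to right, this step is a transfer of two hydrogens from an amine borane to a carbonyl group. The amine borane `[BH3-:5][NH3+:3]` consists of a boron atom, B5, and a nitrogen atom, N3, joined by a single bond, and each of the two bears three hydrogens. B5 carries a formal negative charge and N3 a formal positive charge. Among the hydrogens, H5 sits on B5 and H3 sits on N3. The other reactant, `C[C:9](=[O:1])c1cccc(C(F)(F)F)c1`, is a ketone: O1 is doubly bonded to the carbonyl carbon C9, which also bears a methyl group and a benzene ring. That ring holds a trifluoromethyl group meta to the ring carbon attached to C9. Two molecules stand on the product side. One is `[BH2:5][NH2:3]`, in which B5 and N3 each bear two hydrogens and neither atom has a formal charge. The other is the alcohol `C[C@H:9]([OH:1])c1cccc(C(F)(F)F)c1`. H5 passes from B5 to C9: B5-H5 breaks and H5-C9 forms. H3 passes from N3 to O1: H3-N3 breaks and H3-O1 forms. C9-O1 drops to a single bond. With four different substituents, C9 is a stereocentre in the alcohol, and the drawing gives it one defined configuration. By reaction energy is meant the difference between the separate, relaxed molecules of the two sides; one set of geometries, optimised at B3LYP-D3(BJ)/def2-SVP, serves both levels; the comparison is of electronic energies in the gas phase. At M06-2X/def2-TZVP this step's reaction energy is -21.2 kcal/mol; at ωB97M-V/def2-TZVP it is -19.1 kcal/mol; that is a shift of +2.1 kcal/mol. Over 296 counted steps of this class, shifts run from +2.0 kcal/mol to +2.7 kcal/mol in eight cases of ten, with a median of +2.3 kcal/mol; among those counted, this step lies inside that span. For a further step of this class, add 2.3 kcal/mol to the value at M06-2X/def2-TZVP, and the result estimates that step's reaction energy at ωB97M-V/def2-TZVP, usually to within 0.4 kcal/mol, that span's farthest reach from its median; it is the shift's spread that the margin measures: how near either level comes to the true value is another matter. For this step the rule yields -21.2 kcal/mol plus 2.3 kcal/mol, that is -18.9 kcal/mol; the calculation at ωB97M-V/def2-TZVP has -19.1 kcal/mol, 0.2 kcal/mol away, inside the margin.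

How often such an estimate holds was counted on some computed cases of the class; for further cases it may hold less often.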